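`N#C[C:3]#[N+:5][O-:1].CO[C:4]1=[CH:2]CCC1=O>>CO[C@:4]12C(=O)CC[C@H:2]1[O:1][N:5]=[C:3]2C#N`

`N#C[C:3]#[N+:5][O-:1].C[C:4]1=[CH:2]CCC1=O>>C[C@:4]12C(=O)CC[C@H:2]1[O:1][N:5]=[C:3]2C#N`

As drawn, from left to right, either reaction is a 1,3-dipolar cycloaddition of a nitrile oxide to an alkene.

One group is all that differs between the two drawings: the methoxy member has the methoxy group on C4 of the ring alkene, and the methyl member has the methyl group on that same atom. Both members start from the same nitrile oxide, in which C3 carries a cyano group and is triple-bonded to N5, and N5 is bonded to the negatively charged O1. Its partner is a cyclopentenone, a five-membered carbon ring with a ketone and the ring double bond C4-C2. C4 stands directly beside the ketone carbon, and C2 carries one hydrogen. In both members two bonds form, C3-C4 and O1-C2. C4-C2 drops to a single bond, and C3-N5 drops to a double bond. No bond breaks outright. The varied group sits right on a reacting atom: C4 gains the new bond to C3. Each product is a bicycle, with a new isoxazoline ring of five atoms, O1, N5, C3, C4 and C2, sharing C4-C2 with the cyclopentanone ring. C3 keeps its cyano group, the ketone stays as drawn, and C4, a ring-fusion atom, keeps the methoxy or methyl group.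

Every barrier below is an electronic energy in the gas phase; two barriers that lie 1.0 kcal/mol or less apart count as too close to call; one set of geometries, from B3LYP-D3(BJ)/def2-SVP, serves both levels; the two barriers have the same kind of zero: the separated molecules.

The methoxy member's barrier stands at 11.5 kcal/mol and the methyl member's at 10.4 kcal/mol at B3LYP-D3(BJ)/def2-SVP: the two lie 1.1 kcal/mol apart, and the methyl member has the lower barrier.

At B3LYP-D3(BJ)/def2-TZVP one finds a barrier of 14.5 kcal/mol for the methoxy member and of 13.0 kcal/mol for the methyl member: the methyl member has the lower barrier, by 1.5 kcal/mol.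

The barriers move by +3.0 kcal/mol for the methoxy member and by +2.6 kcal/mol for the methyl member between B3LYP-D3(BJ)/def2-SVP and B3LYP-D3(BJ)/def2-TZVP: the gap (the methyl member's barrier less the methoxy member's) goes from -1.1 kcal/mol to -1.5 kcal/mol and so moves by 0.4 kcal/mol.

Taking the counted pairs of the class together, 781 pairs of 884 reactions, the sizes of the moves have these medians: 2.8 kcal/mol for a barrier, 0.3 kcal/mol for a gap; for eight of ten gaps the move is 0.7 kcal/mol or less; among the 445 pairs with a called gap at B3LYP-D3(BJ)/def2-SVP the order is the same at B3LYP-D3(BJ)/def2-TZVP for 378, the other way round for none and too close to call for 67; the count takes in this pair too.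

When a further pair of the class is taken up, take the gap at B3LYP-D3(BJ)/def2-SVP as the estimate of the gap at B3LYP-D3(BJ)/def2-TZVP, usually to within 0.7 kcal/mol; the barriers themselves move at least twice as far: 2.8 kcal/mol in the median against 0.3 kcal/mol; the 0.7 kcal/mol comes from the spread of the gaps' moves and says nothing of the error of either level.

This pair's own move of the gap, 0.4 kcal/mol, lies within the 0.7 kcal/mol that covers eight cases of ten; the methyl member has the lower barrier at B3LYP-D3(BJ)/def2-SVP and at B3LYP-D3(BJ)/def2-TZVP alike: the order holds.

How often such an estimate holds was counted on some computed cases of the class; for further cases it may hold less often.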